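Look at `COC(=O)[CH:3]=[N+:8]=[N-:9].C1CC[C:4](=[S:7])C1>>COC(=O)[C@H:3]1[N:8]=[N:9][C:4]2(CCCC2)[S:7]1`: two bonds form, C3-S7 and N9-C4, and no bond is lost outright, for C3-N8 drops to a single bond and S7-C4 drops to a single bond.

The step drawn here, read from left to right, is a 1,3-dipolar cycloaddition of a diazo compound to a thiocarbonyl group.

What are the two molecules you start from? On the left stands methyl diazoacetate. Its C3 carries one hydrogen and the methyl ester group, and a double bond joins it to N8. N8 has the formal positive charge and is joined in turn to the end atom N9, which has the formal negative charge. On the right stands cyclopentanethione, where C4 is a member of a carbon ring of five atoms and has a double bond to S7.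

Which atoms do the new bonds join? C3-S7 ties the carbon of the diazo unit to the sulfur, and N9-C4 ties the end nitrogen to the thiocarbonyl carbon.

What is new in the product? It has a ring of five atoms, C3, N8, N9, C4 and S7, and the formal charges are gone. C3 now bears its hydrogen, the ester group, N8 and S7, and is a drawn stereocentre. C4 now bears S7 and N9 and is the spiro atom shared with the carbon ring.

The two barriers told here count from the separated molecules; in this class two molecules meet at the saddle point; all at B3LYP-D3(BJ)/def2-SVP, geometries and harmonic frequencies too, as ideal gases at 298.15 K and 1 atm each.

A free energy of activation holds more than the electronic barrier: the changes in zero-point energy and thermal enthalpy, and the entropy change times minus the temperature.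

This step's barrier: 7.1 kcal/mol in electronic energy, 20.8 kcal/mol in free energy; the correction is +13.7 kcal/mol.

Taken alone the entropy term amounts to +12.9 kcal/mol; joining two freely moving molecules into one unit at the saddle point trades translation and rotation for vibration.

Counted over 44 of the class's steps, the correction has a median of +14.4 kcal/mol; the middle four fifths reach from +13.7 kcal/mol to +14.9 kcal/mol; the step told here lies at the lower end of that range.

With 14.4 kcal/mol added, the electronic barrier met the barrier in free energy within 0.7 kcal/mol in at least four of five counted steps; the same serves for a further step of the class.

Here: 21.5 kcal/mol by the sum, 20.8 kcal/mol by the calculation: 0.7 kcal/mol apart, inside the margin.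

How often such an estimate holds was counted on some computed cases of the class; for further cases it may hold less often.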